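What can be read off the drawn structures alone? The reactant `[H]/[N:3]=[CH:5]\[CH:4]=[CH:6]\O` is an open chain of four reacting atoms. N3 carries one hydrogen and is doubly bonded to C5. C5 is joined by a drawn single bond to C4, and C4 is doubly bonded to C6. C6 bears the hydroxyl group. In the product `O[CH:6]1[NH:3][CH:5]=[CH:4]1` the two chain ends are joined, so a ring of four atoms has closed, with the hydroxyl group still on C6 and the hydrogen still on N3.

Which bonds must change? C6-N3 forms. C6-C4 drops to a single bond. C5-C4 rises to a double bond. C5-N3 drops to a single bond. The reacting atoms form a ring of four atoms at the transition state.

What would one expect with no number at hand? The forecaster reasoned that this is a ring closure in which one new bond is made while the double bonds shift around it, so a single passage over one transition state was expected. The forecaster judged that the small ring and the loss of conjugation should make the product the poorer partner in energy, so the transition state should look like the ring and lie late. The forecaster thought that the nitrogen in the chain would ease the closure slightly, but it still expected a difficult closure with a high barrier.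

A sceptic needs conventions before trusting any figure. On the energies: unless something else is named, an energy here is an electronic energy at B3LYP-D3(BJ)/def2-SVP in the gas phase, and a barrier is counted from the minimum at the reactant end of the path. On the bookkeeping of bonds: the charges are IAO charges and the bond orders are of Wiberg's kind, in the IAO basis.

Where along the path does the top lie, and how do the chain ends stand there? The thing to look at is the distance between the two ends and the order of the new bond: 49% into the stretch of the path in which the bonds change, the electronic energy at B3LYP-D3(BJ)/def2-SVP in the gas phase stands at 46.8 kcal/mol above the minimum at the reactant end of the path; C6-N3 is 2.07 Å long (bond order 0.55).

How high is that top, stated as a barrier? The calculation gives a barrier of 46.8 kcal/mol in electronic energy above the minimum at the reactant end of the path at B3LYP-D3(BJ)/def2-SVP in the gas phase. Does a second level of theory on the same geometries tell something else? There the calculation gives a barrier of 45.1 kcal/mol in electronic energy above the minimum at the reactant end of the path at ωB97M-V/def2-TZVP//B3LYP-D3(BJ)/def2-SVP in the gas phase. On the height, the blind forecast of 40.0 kcal/mol for the barrier in electronic energy above the minimum at the reactant end of the path at B3LYP-D3(BJ)/def2-SVP in the gas phase came out 6.8 kcal/mol too low.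

What about the place of the transition state among the bond changes? On that question, the blind forecast that the transition state would be late does not hold: judged by how far the bond changes have come, the transition state is central.

Next comes the product end of the stretch. What has to be known there is how the ring-closing contact stands and where the energy is: 99% into the stretch of the path in which the bonds change, the electronic energy at B3LYP-D3(BJ)/def2-SVP in the gas phase stands at 28.0 kcal/mol above the minimum at the reactant end of the path; C6-N3 is 1.62 Å long (bond order 0.87).

One question remains: does the path hold any pause between the open chain and the ring? On the course of the path, the blind forecast that the path would run in one stage holds: the path runs in one stage.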